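On seeing `[C@]1([C@@H](c2ccccc2)C1)(CCc1ccccc1)[C:1](=O)[O-:4].c1cc(ccc1F)[CH2:3][Br:6]>>[O:4]([C:1]([C@]1(C[C@@H]1c1ccccc1)CCc1ccccc1)=O)[CH2:3]c1ccc(F)cc1.[Br-:6]`, the forecaster reasoned that O4 should attack C3 from the side opposite the bromine and drive out bromide in one concerted step. In kind, the step is a substitution of halide by a carboxylate. As drawn, O4 carries the negative charge and sits on C1, and C3 is the methylene carbon between the bromine and the fluorinated benzene ring.

How high should the barrier be? The forecaster pictured the two partners tightly bound to each other before any bond changes. It judged the carboxylate a delocalised and rather weak nucleophile, but it reasoned that a bare anion should be strongly reactive. It expected bromide to be an excellent leaving group. The forecaster reasoned that the ring on C3 should help by conjugating with the orbital developing there. It thought the two effects of the para fluorine would largely cancel. It assumed that the quaternary ring carbon beside C1 would add only a small penalty, since O4 would face away from it. The forecaster concluded with a single figure for the barrier.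

And the bonds at the transition state? The forecaster reasoned that the step should release energy, since the new ester bond would be strong and bromide would hold its charge well. It concluded that the transition state should be somewhat early, though the benzylic carbon might make it loose. The forecaster expected C3-Br6 to be stretched beyond its normal length and O4-C3 to stay long beside the ester bond of the product.

What is the barrier, then? The zero is the complex of the two partners, with gas-phase electronic energy, save where noted. A neural network potential named OrbMol v2 supplied the structures and energies. For this step the calculation yields a barrier of 12.9 kcal/mol. The blind guess of 11.0 kcal/mol for the barrier came out 1.9 kcal/mol too low. One initial conformer lies behind the barrier.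

What does the bonding look like at the transition state? The charges and the Wiberg bond orders come from GFN2-xTB. The computed structure carries O4-C3 with a bond order of 0.29 in the transition state, C3-Br6 with a bond order of 0.49 and C1-O4 with a bond order of 1.37.

How long are the forming and breaking bonds? Take the leaving bromine: the optimised structures have C3-Br6 at 1.99 Å in the path's first minimum and C3-Br6 measuring 2.47 Å at the saddle point. The forecast of 2.40 Å for C3-Br6 lay 0.07 Å too short. On the oxygen side, the computed structures show an O4-C3 separation of 1.44 Å in the path's last minimum and O4-C3 measuring 2.06 Å at the transition state. As for that distance, the guess of 2.03 Å for O4-C3 came out 0.03 Å too short. The potential approximates ωB97M-V/def2-TZVPD.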